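`O=[c:7]1[o:2][n:3][c:6]([CH2:8]c2ccc(-c3ccco3)cc2)[o:5]1`

Let us start at the board with what is drawn. The reactant holds a five-membered ring. C6 carries the methylene carbon C8, and C8 leads to a benzene ring with a furan ring at its far end. N3 stands between C6 and O2, while C7 carries the exocyclic carbonyl oxygen and is bonded to both O2 and O5. We write the step out in full: `O=[c:7]1[o:2][n:3][c:6]([CH2:8]c2ccc(-c3ccco3)cc2)[o:5]1>>O=[C:7]=[O:2].c1coc(-c2ccc([CH2:8][N:3]=[C:6]=[O:5])cc2)c1`.

As drawn, from left to right, this step is a loss of carbon dioxide from a dioxazolone to an isocyanate (the Lossen type).

Reading across the arrow, C8-N3 forms, while C8-C6, N3-O2 and C7-O5 break. C6-O5 rises to a double bond, and O2-C7 rises to a double bond.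

What height should we put on this from the structures alone? The forecaster reasoned that a benzylic carbon should be a reasonably good migrator. It thought that the benzene ring would spread the partial positive charge on the moving carbon. The forecaster expected the breaking of N3-O2 and C7-O5 to dominate the barrier. It reasoned that the concerted migration should temper that cost. For the overall energy, the forecaster expected a strongly downhill step. It argued that weak ring bonds would be traded for the strong double bonds of the two products.

Now we need a convention for the board: energies are given in electronic energy at ωB97M-V/def2-TZVP//B3LYP-D3(BJ)/def2-SVP in the gas phase, unless something else is named, and a barrier is counted from the reactant at its lowest located minimum. The calculation places the saddle point at a 41.9 kcal/mol barrier in electronic energy above the reactant at its lowest located minimum at ωB97M-V/def2-TZVP//B3LYP-D3(BJ)/def2-SVP in the gas phase.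

The blind forecast of 32.0 kcal/mol for the barrier in electronic energy above the reactant at its lowest located minimum at ωB97M-V/def2-TZVP//B3LYP-D3(BJ)/def2-SVP in the gas phase was 9.9 kcal/mol too low.

Let us walk through the other kinds of energy for this same saddle point. Zero-point energy comes first, and with it we write a 38.7 kcal/mol barrier in electronic energy with zero-point energy above the reactant at its lowest located minimum at ωB97M-V/def2-TZVP//B3LYP-D3(BJ)/def2-SVP in the gas phase. Enthalpy is the next entry, with a 39.4 kcal/mol barrier in enthalpy above the reactant at its lowest located minimum at ωB97M-V/def2-TZVP//B3LYP-D3(BJ)/def2-SVP in the gas phase. For free energy, we have a 38.0 kcal/mol barrier in free energy (harmonic, 1 atm) above the reactant at its lowest located minimum at ωB97M-V/def2-TZVP//B3LYP-D3(BJ)/def2-SVP in the gas phase. Treating the low modes separately, we write a 38.0 kcal/mol barrier in free energy (low modes after Grimme, 1 atm) above the reactant at its lowest located minimum at ωB97M-V/def2-TZVP//B3LYP-D3(BJ)/def2-SVP in the gas phase.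

The standard state of a free energy for a dissolved species is the reference concentration against which that free energy is counted. On that footing, the entry is a 38.0 kcal/mol barrier in free energy (low modes after Grimme, 1 M) above the reactant at its lowest located minimum at ωB97M-V/def2-TZVP//B3LYP-D3(BJ)/def2-SVP in the gas phase.

Now we turn to where the step leads. The calculation finds a -39.7 kcal/mol reaction energy in electronic energy between the minima at the two ends of the path at ωB97M-V/def2-TZVP//B3LYP-D3(BJ)/def2-SVP in the gas phase. The geometry method yields a -44.6 kcal/mol reaction energy in electronic energy between the minima at the two ends of the path at B3LYP-D3(BJ)/def2-SVP in the gas phase. The separated species show a -35.3 kcal/mol reaction energy in electronic energy between the separate, relaxed molecules of the two sides at ωB97M-V/def2-TZVP//B3LYP-D3(BJ)/def2-SVP in the gas phase.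

The blind forecast of -57.0 kcal/mol for the reaction energy in electronic energy between the separate, relaxed molecules of the two sides at ωB97M-V/def2-TZVP//B3LYP-D3(BJ)/def2-SVP in the gas phase was 21.7 kcal/mol too low.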